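All the forecaster had in hand was the pair of structures, the list of bonds that change, the level and the medium. No number from the calculation reached it. A chemist with a pencil starts from the same place, the reaction as drawn: `C[NH:7][CH:8](C)[CH:3](O)[O:2]N>>C[NH:7][CH:3](O)[CH:8](C)[O:2]N`.

On the left, C3 carries the hydroxyl group and O2, the oxygen of the aminooxy group, while C8 carries a methyl group and N7, the nitrogen of the methylamino group. On the right, the two heteroatoms have changed carbons: N7 stands on C3 and O2 stands on C8. The hydroxyl and methyl groups stay where they were, and so does the carbon-carbon bond between them. C3-O2 breaks, C8-N7 breaks, C3-N7 forms and C8-O2 forms. At the transition state the reacting atoms C3, C8, N7 and O2 make a ring of four atoms.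

The forecaster pictured both heteroatoms sliding across the carbon-carbon bond in one motion. It reasoned that each migrating atom would pass through a bridging position with its old bond largely broken and its new bond only part made. It argued that the geometry would force the two bridging atoms close to each other. The forecaster concluded that the step would be costly, with a barrier above that of a typical polar step.

The forecaster judged that the heteroatom pairs on the two carbons would be comparable, so the step should be close to even in energy. The forecaster concluded that the transition state should be central, roughly midway between the two ends. It assumed that the forming bonds would be stretched by a similar proportion beyond their final lengths. It expected C8-O2 to be slightly shorter than C3-N7 at that point.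

Now to the calculation. What follows is electronic energy at B3LYP-D3(BJ)/def2-SVP in the gas phase wherever nothing else is named, with each barrier counted from the minimum at the reactant end of the path. The climb comes out as a barrier of 88.3 kcal/mol in electronic energy above the minimum at the reactant end of the path at B3LYP-D3(BJ)/def2-SVP in the gas phase. The blind forecast of 52.0 kcal/mol for the barrier in electronic energy above the minimum at the reactant end of the path at B3LYP-D3(BJ)/def2-SVP in the gas phase came out 36.3 kcal/mol too low. The step as a whole carries a 0.7 kcal/mol reaction energy in electronic energy between the minima at the two ends of the path at B3LYP-D3(BJ)/def2-SVP in the gas phase.

Next, the four bonds themselves. On the breaking side the path opens with C3-O2 measuring 1.42 Å at the reactant end of the path and C8-N7 measuring 1.46 Å. On the forming side it ends with C3-N7 measuring 1.44 Å at the product end of the path and C8-O2 measuring 1.43 Å.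

The new bond to nitrogen shows C3-N7 measuring 1.83 Å at the transition state. The forecast of 2.05 Å for C3-N7 came out 0.22 Å too long. The new bond to oxygen shows C8-O2 measuring 2.13 Å. The forecast of 2.00 Å for C8-O2 came out 0.13 Å too short, which counts as a hit. But the guess that C8-O2 would be slightly shorter than C3-N7 does not hold: C8-O2 is the longer of the two. The two old bonds show C3-O2 measuring 2.22 Å and C8-N7 measuring 1.79 Å. C3-O2 at the transition state, 2.22 Å, is longer than C8-O2, 2.13 Å.

Now the bonding itself. Bond orders are Wiberg bond orders in the IAO basis and charges are IAO charges. The two bonds to nitrogen show a C3-N7 bond order of 0.51 at the transition state and a C8-N7 bond order of 0.56. The two bonds to oxygen show a C3-O2 bond order of 0.17 and a C8-O2 bond order of 0.24.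

Set against the two ends of the path, C3-N7 has made 48% of its change in bond order, and C8-N7 has made 45% of its change in bond order. On the oxygen, C3-O2 has made 84% of its change in bond order, while C8-O2 has made 23% of its change in bond order. Along the path C3-O2 changes before C3-N7, and along the path C3-O2 changes before C8-O2.

The atoms can be read in the same way. The oxygen shows a charge of -0.32 e on O2 at the reactant end of the path and a charge of -0.60 e on O2 at the transition state. The nitrogen shows a charge of -0.40 e on N7 at the reactant end of the path and a charge of -0.40 e on N7 at the transition state.

That leaves the position of the saddle point along the path. The four forming and breaking bonds have made 50% of their change in bond order on average. The blind forecast that the transition state would be central holds: the transition state is central.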